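`NC(=O)[C:6]([O:7][C:9](=O)O)=[CH2:2]`

In step 1 C2-C9 forms and C9-O7 breaks. To see what that leaves behind, look at the starting molecule, `C=C(OC(=O)O)C(N)=O`, written with labels as `N[C:1](=O)[C:6]([O:7][C:9](O)=[O:5])=[CH2:2]`. C6 is an alkene carbon with three neighbours: the methylene carbon C2, the amide carbon C1 and the oxygen O7. O7 in turn carries C9, the carbon of a carbonic acid group that has its own hydroxyl group and its own carbonyl oxygen, O5. In a bench chemist's shorthand this is an enol ester of carbonic acid.

Now set reactant and product side by side. In the reactant C9 hangs on O7; in the product it hangs on C2. Two neighbouring bonds are redrawn to match: C6-O7 rises to a double bond, and C2-C6 drops to a single bond. The product is `NC(=O)C(=O)CC(=O)O`, with labels `N[C:1](=O)[C:6](=[O:7])[CH2:2][C:9](O)=[O:5]`. Reading that drawing, C6 is a ketone carbon, with the amide carbon C1 on one side and the methylene carbon C2 on the other, and C2 bears the carboxylic acid group of C9. The enol ester has become a keto acid, with a new carbon-carbon bond where there was a carbon-oxygen bond. Neither drawing contains a ring.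

The atoms involved are C2, C6, O7 and C9, and at the saddle point the reacting atoms form a ring of four atoms. How far is the carboxyl carbon from each of its two partners there? The optimised structure has C2-C9 at 2.06 Å and C9-O7 at 1.72 Å at the saddle point of step 1. A word on the numbers that come next: the bond orders are of Wiberg's kind, in the IAO basis and the charges are IAO charges, at B3LYP-D3(BJ)/def2-SVP on the data set's geometries. How much bond is there on either side of C9? The calculation finds C2-C9 with a bond order of 0.39 at the saddle point of step 1 and C9-O7 with a bond order of 0.52. Around the rest of the ring stand C6-O7 with a bond order of 1.38 and C2-C6 with a bond order of 1.36.

Labels run through the whole chain; which of several like atoms carries a label into the next step is our convention and no finding.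

Now the second step, whose reactant is the keto acid. In step 2 C1-O5 forms and C1-C6 and C2-C6 break. In the keto acid C6 has two carbon neighbours, C1 and C2, and an oxygen, O7. In the products C6 has O7 alone for a neighbour, which makes that pair carbon monoxide, `[C-:6]#[O+:7]`. The amide carbon C1 needs a partner in place of C6, and that partner is O5, the carbonyl oxygen of the acid group: C1-O5 is the new bond. The acid group is redrawn around it: C9-O5 drops to a single bond, and C2-C9 rises to a double bond. The other product is `C=C(O)OC(N)=O`, with labels `N[C:1](=O)[O:5][C:9](O)=[CH2:2]`. In it C9 is an alkene carbon that carries the methylene carbon C2, a hydroxyl group and O5, and O5 carries the amide carbon C1 with its carbonyl oxygen and its amino group. One molecule has become two.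

Of the six atoms whose bonds change here, five form a ring at the saddle point, namely C1, O5, C9, C2 and C6; O7 stands outside it, attached to C6. How long are the three bonds that form or break? The geometry shows C1-O5 at 1.71 Å and C1-C6 at 1.96 Å and C2-C6 at 2.16 Å at the saddle point of step 2. In bond orders this picture has C1-O5 with a bond order of 0.51, C1-C6 with a bond order of 0.43 and C2-C6 with a bond order of 0.34. The two bonds of the acid group that are redrawn come out as C9-O5 with a bond order of 1.30 and C2-C9 with a bond order of 1.38. For the pair that becomes carbon monoxide there is C6-O7 with a bond order of 2.27. What else can the keto acid do besides giving up carbon monoxide?

From the first structure to the last, by the labels: C2-C9 and C1-O5 are there at the end and were not at the start; C9-O7, C1-C6 and C2-C6 were there at the start and are not at the end.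

What does the profile of this chain of steps look like when both steps are set on one scale?

A barrier counts from the side before its step, each molecule optimised on its own, and stands, like every energy here, at B3LYP-D3/TZVP in the gas phase; all are electronic energies, without zero-point or thermal corrections. Bond orders and charges are ours, at B3LYP-D3(BJ)/def2-SVP on the RGD1 data set's geometries; the energies, at B3LYP-D3/TZVP, are the set's own; it tied each saddle point to its reaction by a trained classifier and reports no path followed from any of them at a DFT level. We have joined these steps, which the data set holds as separate entries: one entry's product is the next entry's reactant, and its energies in the two entries agree within 0.05 kcal/mol. The numbers do not say that a molecule would take this road. Step by step, in kcal/mol from the starting molecule, a minus sign for below: barrier 54.3, saddle point 54.3, product -13.7; barrier 70.8, saddle point 57.1, products 14.3. For the keto acid in the middle, from the product of step 1 the way back is lower than the way on: 68.0 kcal/mol back over step 1's saddle point, 70.8 kcal/mol on over step 2's. On the carbon monoxide side, this chain ends 14.3 kcal/mol above the starting molecule. As to the top, the saddle point of step 2, 57.1 kcal/mol above the starting molecule, is the highest point of this chain. Setting the two steps against each other, judged by electronic energy, step 2 is the slowest step of this chain: its barrier, 70.8 kcal/mol, is the largest, and it is also the largest rise to any later saddle point. The bookkeeping for that saddle point is simple: the product of step 1 lies 13.7 kcal/mol below the starting molecule; step 2's barrier is 70.8 kcal/mol; so its saddle point lies 57.1 kcal/mol above the starting molecule.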